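Which groups sit on or next to the reacting atoms in `CCOC(=O)N1C[C:4](=[O+:3][O-:6])C1.C[SH:1]>>CCOC(=O)N1C[C:4]([O:3][OH:6])([S:1]C)C1`? S1 carries a methyl group and the hydrogen H1. C4 is double-bonded to O3, and O3, with a formal positive charge, is bonded to the terminal oxygen O6, with a formal negative charge.

The step drawn here, read from left to right, is an addition of the S-H bond of a single thiol molecule across a carbonyl oxide, computed in the gas phase.

What are the molecules on the left? The carbonyl oxide `CCOC(=O)N1CC(=[O+][O-])C1` is built on a four-membered ring of one nitrogen and three carbons, and an ethoxycarbonyl group sits on that nitrogen. The thiol `CS` is methanethiol, the smallest partner that carries this functional group.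

What stands on the right? The product side is one molecule, `CCOC(=O)N1C[C:4]([O:3][OH:6])([S:1]C)C1`, and it carries no formal charges. C4 now bears a methylthio group through S1 and a hydroperoxy group through O3.

Which bonds differ between the two sides? Two bonds are new and one is gone. C4-S1 forms between the thiol sulfur and the ring carbon. O6-H1 forms at the terminal oxygen, which has no hydrogen on the left. S1-H1 breaks. C4-O3 drops to a single bond.

The class is one in which two molecules become one; everything here is at B3LYP-D3(BJ)/def2-SVP in the gas phase, the geometries and harmonic frequencies too; the two reaction energies told here are taken between the separate, relaxed molecules of the two sides, as the product side's energy less the reactant side's; ideal gases, 1 atm for each species, 298.15 K: so the free energies are defined; the entropy term is the step's change of entropy times minus the temperature, and entropy that is lost gives that term a plus sign. In electronic energy the reaction energy is -53.5 kcal/mol, in free energy -37.1 kcal/mol: this step's correction comes to +16.4 kcal/mol. The entropy term, taken alone, is +12.4 kcal/mol: joining two molecules into one turns translation and rotation into vibration; zero-point energy and thermal enthalpy make up the other +4.0 kcal/mol of the correction. Leaving the class aside and counting all 30,148 computed steps in which two molecules become one, none larger than 28 non-hydrogen atoms, the corrections have their median at +18.1 kcal/mol; +16.0 kcal/mol to +19.8 kcal/mol holds four in five; for a step whose class is not counted, that gives the rule by the count of molecules: electronic reaction energy plus 18.1 kcal/mol, margin 2.1 kcal/mol. The margin is too narrow for some kinds of joining, though, whose correction is only about 15 kcal/mol. Within the class, over 92 counted steps, the correction has its median at +17.8 kcal/mol; +17.0 kcal/mol to +19.1 kcal/mol holds four of five; this step's own correction lies under that range. The class's rule gives a further step's reaction energy in free energy as its electronic reaction energy plus 17.8 kcal/mol, and its margin is 1.3 kcal/mol, and at least four in five of the counted corrections lie that near the median; neither margin says how accurate a reaction energy is at this level: each measures the spread of the correction. For this step the estimate by the count of molecules is -35.4 kcal/mol, the computed value -37.1 kcal/mol: 1.7 kcal/mol away, inside the count's margin of 2.1 kcal/mol. By the class's rule the estimate is -53.5 kcal/mol plus 17.8 kcal/mol, or -35.7 kcal/mol: a gap of 1.4 kcal/mol to the computed -37.1 kcal/mol, outside that rule's margin of 1.3 kcal/mol; the nearer estimate is the class's.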